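You asked what this step does to the ketone, and the answer begins with the groups next to the manganese.

`C[C@H]1C[C:2](=[O:6])[C@@H]2O[C@@]1(C)OC2(C)C.[MnH:4]<-1<-2(<-[C-]#[O+])(<-[P:7](C(C)C)(CC[NH:3]1CC[P:1]2(C(C)C)C(C)C)C(C)C)<-[C-]#[O+]>>C[C@H]1C[C@@H:2]([O-:6])[C@@H]2O[C@@]1(C)OC2(C)C.[Mn+:4]<-1<-2(<-[P:7](CC[NH:3]2CC[P:1]1(C(C)C)C(C)C)(C(C)C)C(C)C)(<-[C-]#[O+])<-[C-]#[O+]`

Arrows in the drawing mark ligands that give both electrons of the bond. At the start Mn4 bears two carbon monoxide ligands and an amine pincer with two diisopropylphosphino arms. The pincer holds Mn4 through three atoms, P1, N3 and P7, and each phosphorus reaches N3 through a two-carbon chain, which gives two five-membered rings that share the Mn4-N3 bond. Beside these groups sits H4, bonded to Mn4, while N3 carries H3.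

The other molecule is the ketone. Its carbon C2 bears O6 and belongs to a six-membered ring with one oxygen in it. That ring shares atoms with a five-membered ring holding two oxygens, and methyl groups stand on the ring carbons away from C2. The source of both geometries and energies is the neural network potential OrbMol v2. Now look at the atoms that move. As drawn, C2-H4 forms while Mn4-H4 breaks. The change drawn is a hydride transfer from manganese to a carbonyl carbon, which gives an ion pair. In the drawn end, O6 carries a negative charge and Mn4 a positive one, and C2 holds both the former H4 and O6.

The drawing leaves several questions open. Which spin state does the complex take? How do the partners sit before the step begins? How far has H4 travelled at the saddle point? What does H3 do on the way? Does H4 part from Mn4 entirely?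

Take them in turn. The complex was treated as a singlet at all three points. At the start the two molecules form one complex. No bond lengths are given for the start and the end, as too few were checked. Now the middle of the step. C2-H4 is 1.69 Å in the transition state, and at the saddle point Mn4-H4 measures 1.73 Å. O6···H3 measures 2.02 Å in the transition state, and at the transition state N3-H3 measures 1.03 Å. At the saddle point O6-C2 reads 1.24 Å. Mn4-N3 is 2.14 Å at the saddle point. Mn4-P1 is 2.27 Å at the transition state, and Mn4-P7 is 2.34 Å at the transition state. Then comes the finish. The step ends at an ion pair, in which O6 is held by H3 on N3. At the end H4 still bridges to Mn4, a contact that is not drawn.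

That leaves the energies. OrbMol v2 approximates ωB97M-V/def2-TZVPD; a small network taught at that level on like steps corrected the electronic energies. Zero-point energy is not part of the electronic energies, while a hydrogen moves in this step. Barriers count from the first minimum, in gas-phase electronic energy. The step has a barrier of 9.3 kcal/mol. The barrier counts from a single conformer and arrangement of the partners, and a lower one is not ruled out. The second minimum sits 3.4 kcal/mol above the first. The ion pair faces a return barrier of 5.9 kcal/mol. Just this one step of the cycle was calculated.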